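`CC(=O)[C:5]#[N+:3][N-:4]C.Fc1cc(F)cc([C:9]#[N:2])c1`

An acetyl group sits on C5 of `CC(=O)[C:5]#[N+:3][N-:4]C`, and a methyl group sits on N4 at the opposite end of the three-atom chain C5, N3, N4. N3 stands between these two atoms and bears no substituent. As drawn, N3 carries a formal positive charge, N4 carries a formal negative charge, and C5-N3 is a triple bond. The partner `Fc1cc(F)cc([C:9]#[N:2])c1` is a benzonitrile: C9 is bonded to N2 by a triple bond and to a phenyl ring, which has a fluorine atom at each of the two positions meta to its point of attachment. N2 is the terminal atom of this group and bears no substituent. The whole step is drawn as `CC(=O)[C:5]#[N+:3][N-:4]C.Fc1cc(F)cc([C:9]#[N:2])c1>>CC(=O)[c:5]1[n:3][n:4](C)[c:9](-c2cc(F)cc(F)c2)[n:2]1`. The step drawn here, read from left to right, is a 1,3-dipolar cycloaddition of a nitrile imine to a nitrile. Two bonds form. C5-N2 joins the acetyl-bearing carbon of the chain to the nitrile nitrogen, and N4-C9 joins the methyl-bearing nitrogen to the nitrile carbon. These new bonds close a five-membered triazole ring made up of C5, N3, N4, C9 and N2. The ring carries the acetyl group on C5, the methyl group on N4 and the difluorophenyl ring on C9, and no formal charge remains. C5-N3 and N2-C9, each drawn triple in the reactants, are now bonds of this ring. The geometries come from B3LYP-D3(BJ)/def2-SVP; the barriers, electronic energies in the gas phase, count from the separated molecules. -6.6 kcal/mol: by so much this step's barrier moves from B3LYP/def2-SVP, 8.6 kcal/mol, to B3LYP-D3(BJ)/def2-SVP, 2.0 kcal/mol. For that change the class's median is -5.7 kcal/mol over 39 steps computed alike; eight of ten lie between -6.8 kcal/mol and -4.6 kcal/mol; this step lies inside that span. The barrier at B3LYP-D3(BJ)/def2-SVP of a next step computed alike is estimated by its barrier at B3LYP/def2-SVP with the class's median added, give or take 1.1 kcal/mol: in the class itself that held for eight of ten or more of the steps. Taken as it is, this step's barrier at B3LYP/def2-SVP misses the one at B3LYP-D3(BJ)/def2-SVP by 6.6 kcal/mol; the class's median added gives a sum of 2.9 kcal/mol, 0.9 kcal/mol away: within the allowance. This step belongs to the 39 steps counted.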